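The bonds to make and break, by atom label, can all be read off this drawing: `[cH:4]1[cH:10][n:8][n:11][cH:6][n:3]1.CS[C:2](C)=[CH2:5]>>CS[C@:2]1(C)[C@@H:6]2[N:11]=[N:8][C@@H:10]([CH:4]=[N:3]2)[CH2:5]1`. The step drawn here, read from left to right, is a Diels-Alder reaction of an azine with an alkene.

The azine `[cH:4]1[cH:10][n:8][n:11][cH:6][n:3]1` is a six-membered ring of three carbons and three nitrogens. Going round it: C4, C10, N8, N11, C6, N3, and back to C4. Each ring carbon bears one hydrogen. N8 and N11 are neighbours, while N3 stands alone between C4 and C6. C10 and C6 are the ring atoms that react, and they lie opposite each other across the ring, with N8 and N11 on one side and C4 and N3 on the other. C10 has N8 and C4 as neighbours; C6 has N11 and N3.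

The alkene `[CH2:5]=[C:2](C)SC` has a double bond between C5 and C2. C5 is a methylene end with two hydrogens. C2 has no hydrogen and carries a methyl group and a methylthio group, attached through sulfur. The methyl group and the sulfur stay on C2 throughout.

Two bonds form, and none breaks outright. C10-C5 forms, a new bond from the methylene end to the ring. C6-C2 forms, a new bond from the substituted end of the alkene to the ring carbon between two nitrogens. C5-C2 drops to a single bond. In the ring, C10-N8, N11-C6, C4-C10 and C6-N3 each drop to a single bond. N8-N11 rises to a double bond, and C4-N3 rises to a double bond.

The product `CS[C@@:2]1(C)[CH2:5][C@@H:10]2[CH:4]=[N:3][C@H:6]1[N:11]=[N:8]2` keeps every atom of both molecules. It is a bridged bicycle: C10 and C6 are the bridgeheads, each still with its one hydrogen, and three two-atom bridges link them. These are the nitrogen pair N8 and N11, the carbon-nitrogen pair C4 and N3, and the new saturated pair C5 and C2.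

In this class two molecules meet at the saddle point; level, geometries and harmonic frequencies: B3LYP-D3(BJ)/def2-SVP; ideal gases, 298.15 K, 1 atm each; barriers count from the separated molecules. From electronic to Gibbs free energy a barrier adds three changes: zero-point energy, thermal enthalpy, and entropy times minus the temperature. 18.2 kcal/mol in electronic energy, 33.1 kcal/mol in free energy: a correction of +14.9 kcal/mol. Two molecules become one unit at the saddle point, so free motion turns into vibration: the entropy term alone comes to +14.2 kcal/mol. 223 reactions counted for the class: a median correction of +16.0 kcal/mol, four in five between +15.1 kcal/mol and +17.0 kcal/mol; here it lies under that range. Among these reactions a correction of +16.0 kcal/mol brought the electronic barrier to the one in free energy, within a margin of 1.0 kcal/mol, in at least four cases in five. Here: 18.2 kcal/mol plus 16.0 kcal/mol makes 34.2 kcal/mol, against 33.1 kcal/mol computed: 1.1 kcal/mol apart, outside the margin.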